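We start with the bonds that form or break, and we draw the first reaction: `C[C:10](N)=[CH2:7].N[NH:9][OH:5]>>C[C:10](N)([CH3:7])[N@@H+:9](N)[O-:5]`. Two small molecules stand left of the arrow. One is an alkene of three carbons: C7 is a methylene end, joined by a double bond to C10, and C10 also carries a methyl group and an amino group. The other is a short chain of heteroatoms: an amino group on N9, one hydrogen on N9, and then O5 on N9, with H5 on O5 to make a hydroxyl group. We count the bonds to hydrogen on the left and get seven on the alkene and four on the chain.

Now the changes, one at a time. Two bonds form and one breaks. C10-N9 forms and ties the two molecules into one. C7-H5 also forms and O5-H5 breaks: H5 leaves the oxygen of one partner for the methylene end of the other. C10-C7 drops to a single bond. All of it stands in the same step, under one arrow.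

What is on the board at the end that was not there at the start? C7 is a methyl group on the right, and C10 holds two methyl groups, the amino group and N9: four single bonds at one carbon, with the alkene gone. N9 keeps its amino group and its own hydrogen and carries a formal positive charge. O5 has lost H5 and carries a formal negative charge on the very next atom. The oxygen has given up one bond to hydrogen, and the carbon end has taken one. The product is one neutral molecule with two opposite formal charges, and no ring appears anywhere in the drawing.

The second reaction stands beside it: `C=[C:2]=[N:3]C.C[NH:8]C>>[CH2-]/[C:2](=[N:3]\C)[NH+:8](C)C`. Its left side again holds two small molecules. One is a ketenimine: a methylene end joined by a double bond to C2, C2 joined by a double bond to N3, and a methyl group on N3. C2 stands between two cumulated double bonds and bears no hydrogen. The other is dimethylamine: N8 with two methyl groups and one hydrogen. The same count of bonds to hydrogen gives five on the ketenimine and seven on the amine.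

One bond forms here, N8-C2, and it ties the two molecules into one. No bond breaks in the drawing. N3-C2 stands drawn double on both sides of the arrow. What we can read off is at the methylene end: its double bond to C2 is drawn single on the right, and the end carbon carries a formal negative charge. N8 keeps both methyl groups and its hydrogen and carries a formal positive charge. Every hydrogen stays on the atom where it began. On the right C2 has three neighbours, the methylene end, N3 and N8, and the product is again one neutral molecule with two opposite formal charges, with C2 standing between them.

Now we read the two drawings against each other. In both, a nitrogen that bears a hydrogen reaches a carbon that already bears a nitrogen, and a new carbon-nitrogen bond ties two molecules into one. In both, the nitrogen of that new bond ends with the formal plus, and a formal minus appears elsewhere. They part at the minus. In the first reaction it sits on oxygen, right beside the positive nitrogen, and the hydrogen from that oxygen has moved to carbon. In the second reaction it sits on carbon, two bonds from the positive nitrogen, and no hydrogen has moved. They part at the joining carbon too: the first reaction ends with four single bonds there, the second with a double bond to nitrogen still in place. The atoms differ as well: the first reaction's partners hold three nitrogens and one oxygen, the second's two nitrogens and no oxygen.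

Side by side on the board, in the first reaction a hydrogen is among the atoms whose bonds form or break, in the second reaction none is; both start from two molecules and end as one; the two are paired because their electronic barriers lie within 5.0 kcal/mol, their heavy atoms within three, they share no molecule and are not of one class.

Behind each arrow stands one saddle point in the calculation, reached from the two separate molecules. Each barrier is counted from the separated molecules; all stand at ωB97M-V/def2-TZVP on geometries from B3LYP-D3(BJ)/def2-SVP in the gas phase. Temperature 298.15 K; zero-point and thermal terms from a frequency calculation at B3LYP-D3(BJ)/def2-SVP. We take the alkene with the hydroxyl chain, then the ketenimine with the amine. From electronic energy to free energy, the first reaction's barrier in kcal/mol reads 19.1 (electronic energy), 18.2 (zero-point energy added), 17.3 (enthalpy), 30.4 (free energy, harmonic, 1 atm), 28.7 (free energy, low modes after Grimme, 1 M). From electronic energy to free energy, the second reaction's barrier in kcal/mol reads 14.5 (electronic energy), 16.6 (zero-point energy added), 15.8 (enthalpy), 28.4 (free energy, harmonic, 1 atm), 26.8 (free energy, low modes after Grimme, 1 M).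

We look once more at the left side of each arrow, where two separate molecules stand on the board. At 298.15 K a move of the standard state from 1 atm to 1 M takes 1.9 kcal/mol (RT ln 24.46) off both free-energy barriers: two molecules become one saddle point in each reaction. Apart from the standard state, the last step moves the first reaction's barrier by about +0.2 and the second's by about +0.4 kcal/mol: the low modes' treatment after Grimme.

In electronic energy the first reaction's barrier is the higher by 4.6 kcal/mol, in free energy (low modes after Grimme, 1 M) by 1.9 kcal/mol: the gap has shrunk by 2.7 kcal/mol. Zero-point energy changes the first reaction's barrier less the second's by -3.0, the step to enthalpy by -0.1, the step to free energy by +0.5 and the last step by -0.1 kcal/mol: -2.7 kcal/mol in all, from +4.6 kcal/mol in electronic energy to +1.9 kcal/mol in free energy (low modes after Grimme, 1 M); a plus raises the first reaction's barrier against the second's. The largest of the four parts is that of zero-point energy; among pairs of this kind (a hydrogen at the changing bonds in one reaction alone; both from two molecules to one) drawn as this one is, computed alike, in which one step leads at all, it is that step in 57 of every 100. With zero-point energy the first reaction's barrier changes by -0.9 and the second reaction's by +2.1 kcal/mol: the lower step, by 3.0 kcal/mol, is the first reaction's.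

O5-H5 breaks in the hydroxyl group at the end of the chain, where O5 hangs on N9. In the calculation, above 2,500 cm-1 the first reaction has eleven modes in the two separate molecules and ten at the saddle point, the second twelve and twelve; in both the first count equals the number of bonds to hydrogen atoms; O5-H5, the one bond to hydrogen that breaks in the first reaction, stands beside one such mode that is missing at its saddle point; the second reaction has no bond to hydrogen that breaks and keeps every such mode.

Bonds to hydrogen stand on the methyl groups and methylene ends of both drawings, and the calculation splits their stretches from everything else: of the two zero-point steps the modes above 2,500 cm-1 give -5.8 in the first reaction and +0.3 kcal/mol in the second, 6.1 kcal/mol apart, the lower in the first reaction; all other modes together give +4.9 in the first and +1.8 kcal/mol in the second.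

One hydrogen changes partners on our board, on the alkene and chain side: in this pair, as in 67 of 100 of its kind, the lower zero-point step is that of the reaction with a hydrogen among the atoms whose bonds form or break; here every pair of the kind is counted, whichever step leads, and only the two zero-point steps are compared. Stretches of bonds to hydrogen make up the modes above 2,500 cm-1; the first reaction's saddle point has one such stretch fewer than the two separate molecules, that of the bond to hydrogen that breaks, and that stretch's zero-point energy comes off the barrier; the modes above 2,500 cm-1 put 6.1 kcal/mol between the two zero-point steps, and all other modes together take back 3.1 kcal/mol of it.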